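The benzene ring on ruthenium, the chelate ring and the thiophene with its tolyl group stay in place on both sides of this step. Here it is, a thiophene aldehyde beside a benzene ruthenium hydride: `Cc1ccccc1-c1ccsc1[CH:5]=[O:3].[RuH:1]<-1<-2<-3<-4<-56(<-[NH:4](CC[O]6)C)<-[cH]6[cH]5[cH]1[cH]4[cH]3[cH]62>>Cc1ccccc1-c1ccsc1[CH2:5][OH:3].[Ru:1]<-1<-2<-3<-4<-56(<-[cH]7[cH]1[cH]5[cH]2[cH]4[cH]73)[O]CC[N:4]6C`

What happens here is the reduction of a carbonyl group by a ruthenium hydride and the amine bound beside it. H1 sits on Ru1 as the hydride, N4 carries H4 and a methyl group, and C5 and O3 make up the aldehyde on the thiophene. Arrows mark atoms through which ligands lend electrons to the metal, and arrows from neighbouring carbons stand for one side-on hold. OrbMol v2 (a neural network potential) supplied both geometries and energies. The ligands on Ru1 at the start include benzene and an amino alkoxide. As the drawing has it, C5-H1 and O3-H4 form while Ru1-H1 and N4-H4 break. After the step the aldehyde has become a primary alcohol on the thiophene, and N4 is an amido nitrogen on Ru1. At the start and at the end the two molecules lie together as one complex. This is one step of the cycle, from a complex treated as already formed. The aromatic ring on C5 points away from the ring ligand of Ru1, and the opposite arrangement was not computed.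

The forecaster had the drawing, the kind of step, the method and a note on the starting form, but no number. The forecaster read the metal as a bifunctional site, with hydride and proton already held near each other and the aldehyde able to sit above the Ru1-N4 edge. It took the form before the step to be a bound complex held by a hydrogen bond from H4 to O3. It reasoned that the alkoxide made H1 quite hydridic, while benzene left the metal somewhat less electron-rich. It noted that thiophene slightly dulled C5, yet it judged the clash with benzene limited and expected a modest barrier. It expected a concerted but asynchronous saddle point, with hydride transfer leading and the proton lagging. It weighed the lost conjugation and hydride bond against the new carbon-hydrogen and oxygen-hydrogen bonds and judged the energy balanced, slightly uphill.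

Here is what the calculation found. OrbMol v2 approximates ωB97M-V/def2-TZVPD, and a small network trained at this level on similar steps corrected its electronic energies. Zero-point energy is missing from the electronic energies, while a hydrogen moves in this step. Barriers are counted from the starting minimum, as gas-phase electronic energy. The calculation shows a barrier that comes to 12.3 kcal/mol. The start is one located arrangement of the partners, in one conformer, which need not be the lowest. On the barrier the forecaster named 8.0 kcal/mol, which is 4.3 kcal/mol too low. Counted from the start, the final form is 1.4 kcal/mol lower. The guess for the end minus the start, 1.5 kcal/mol, was 2.9 kcal/mol too high.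

Now the geometry. The hydride still bridges metal and carbon at the saddle point, nearer to carbon, while the proton is on the move. C5-H1 is 1.19 Å at the transition state, and for C5-H1 in the transition structure the guess stood at 1.55 Å, 0.36 Å too long. Ru1-H1 reads 1.96 Å at the saddle, and the guess for Ru1-H1 at the transition state, 1.72 Å, proved 0.24 Å too short. The proton comes next. N4-H4 reads 1.15 Å in the transition structure, and O3-H4 reads 1.37 Å in the transition state. Two angles at the moving hydrogens fill in the picture. The angle N4-H4-O3 measures 170° in the transition state, and the angle Ru1-H1-C5 measures 148° in the transition structure. At the transition state Ru1-N4 reads 2.11 Å, and O3-C5 reads 1.33 Å at the saddle point. No bond lengths are given for the start and the end, as too few were checked. The path runs through to the alcohol, and it is less sure that no ion pair, with the hydride alone moved, lies on the way behind a saddle point of its own.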